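The forecaster had the drawn structures, the list of changing bonds, and the method to be used. It had no energy, no distance and no bond order. The reactant is `CC(C)(C=O)CC=O`, with labels `C[C:2](C)([CH:5]=O)[CH2:4][CH:8]=O`. C2 carries two methyl groups and the aldehyde carbon C5. Its neighbour C4 is a methylene carbon bonded to the other aldehyde carbon, C8. In the step, C2-C5 breaks and C4-C8 breaks. C5-C8 forms, and C2-C4 rises to a double bond. The products are `[CH2:4]=[C:2](C)C` and `O=[CH:8][CH:5]=O`. The reacting atoms C2, C5, C8 and C4 make a ring of four atoms at the transition state.

How high would the barrier be? The forecaster reasoned that a fragmentation through four centres cannot match all its orbital phases at once, so that the climb should be costly. It thought the carbonyl groups on C5 and C8 would steady whatever character develops on these carbons as their old bonds lengthen. It expected the two methyl groups on C2 to do the same for C2, so the barrier should come out under that of an unsubstituted case.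

Where on the path would the saddle point lie? The forecaster judged the reaction to be somewhat favourable in energy, and it expected this to pull the transition state toward the middle of the path.

How long would the breaking bonds be? The forecaster expected both to be stretched clearly past their normal lengths. It guessed that the bond at the substituted carbon C2 would be the further stretched of the two.

Now the calculation, geometry to begin with. The bond at the quaternary carbon starts with C2-C5 measuring 1.53 Å at the reactant end of the path, and the optimised saddle point has C2-C5 measuring 2.35 Å at the transition state. The forecast of 2.15 Å for C2-C5 came out 0.20 Å too short.

The bond at the methylene carbon comes next. The reactant minimum has C4-C8 measuring 1.51 Å at the reactant end of the path, and the saddle point shows C4-C8 measuring 1.60 Å at the transition state. For this distance, the forecast of 2.05 Å for C4-C8 came out 0.45 Å too long.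

The third question of geometry is the new bond between the aldehyde carbons. The same structure has C5-C8 measuring 1.77 Å, and the product minimum has C5-C8 measuring 1.52 Å at the product end of the path.

How far has each bond come in electronic terms? Here the bond orders are of Wiberg's kind, in the IAO basis and the charges are IAO charges. Counted that way, C2-C5 has covered 84% of the way to its product bond order at the transition state, while C4-C8 has covered 20% of the way to its product bond order. For the forming bond, C5-C8 has covered 66% of the way to its product bond order. Over the set, the three forming and breaking bonds have made 57% of their change in bond order on average. On the place of the saddle point, the blind forecast that the transition state would be central holds: the transition state is central.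

What remains is the energy. As a convention, what follows is electronic energy at B3LYP-D3(BJ)/def2-SVP in the gas phase wherever nothing else is named, with each barrier counted from the minimum at the reactant end of the path. Single points on the same structures find a barrier in electronic energy above the minimum at the reactant end of the path at M06-2X/def2-TZVP//B3LYP-D3(BJ)/def2-SVP in the gas phase that comes to 74.1 kcal/mol, and also a barrier in electronic energy above the minimum at the reactant end of the path at ωB97M-V/def2-TZVP//B3LYP-D3(BJ)/def2-SVP in the gas phase that comes to 74.6 kcal/mol. The step as a whole has a reaction energy of 25.1 kcal/mol in electronic energy between the minima at the two ends of the path at B3LYP-D3(BJ)/def2-SVP in the gas phase. At this level the step is uphill, so the forecaster's guess that it would be somewhat favourable in energy does not hold. The climb to the four-membered saddle point is a barrier in electronic energy above the minimum at the reactant end of the path at B3LYP-D3(BJ)/def2-SVP in the gas phase that comes to 69.9 kcal/mol. The blind forecast of 64.0 kcal/mol for the barrier in electronic energy above the minimum at the reactant end of the path at B3LYP-D3(BJ)/def2-SVP in the gas phase came out 5.9 kcal/mol too low.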